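`CC(C)/[CH:8]=[S+:4]/[O-:2].c1csc([C:6]#[CH:7])c1`

Five atoms make up the ring in which the bonds change: C8, S4, O2, C7 and C6. Three of them come from one partner and two from the other. The reaction as drawn is `CC(C)/[CH:8]=[S+:4]/[O-:2].c1csc([C:6]#[CH:7])c1>>CC(C)[C@@H:8]1[S:4][O:2][CH:7]=[C:6]1c1cccs1`.

The step drawn here, read from left to right, is a 1,3-dipolar cycloaddition of a sulfine (a thiocarbonyl oxide) to an alkyne.

On the left stands `CC(C)/[CH:8]=[S+:4]/[O-:2]`. Its C8 carries an isopropyl group and one hydrogen and is double-bonded to S4. S4 carries a formal positive charge and is bonded to O2, which carries a formal negative charge. Beside it stands `[CH:7]#[C:6]c1cccs1`, whose triple bond C6-C7 has a thiophene ring on C6 and a hydrogen on C7. The drawn product is `CC(C)[C@@H:8]1[S:4][O:2][CH:7]=[C:6]1c1cccs1`, whose ring holds C8, S4, O2, C7 and C6 in that order. In it C8 still carries the isopropyl group and its hydrogen, and it is now a stereocentre. C6 still carries the thiophene ring, and C7 still carries its hydrogen.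

Reading the two sides against each other, two bonds form, C8-C6 and O2-C7. C8-S4 drops to a single bond. C6-C7 is a triple bond on the left and a double bond on the right. S4-O2 is drawn as a single bond on both sides, with formal charges on the left only.

From here on the path carries numbers. What follows is electronic energy at B3LYP-D3(BJ)/def2-SVP in the gas phase wherever nothing else is named, with each barrier counted from the complex of the two partners. The bond orders are of Wiberg's kind, in the IAO basis and the charges are IAO charges. The pairs to watch are C8 with C6 and O2 with C7. At 2% of the stretch of the path in which the bonds change the electronic energy at B3LYP-D3(BJ)/def2-SVP in the gas phase is 8.4 kcal/mol above the complex of the two partners, with C8-C6 at 2.75 Å (bond order 0.05), O2-C7 at 2.36 Å (0.09).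

Where does the transition state lie? The transition state lies at 36% of the stretch of the path in which the bonds change. Judged by how far the bond changes have come, the transition state is early.

How high does the transition state stand? The calculation gives the step a barrier of 18.3 kcal/mol in electronic energy above the complex of the two partners at B3LYP-D3(BJ)/def2-SVP in the gas phase. Beside it stands a barrier of 27.4 kcal/mol in electronic energy above the complex of the two partners at ωB97M-V/def2-TZVP//B3LYP-D3(BJ)/def2-SVP in the gas phase.

How many stages does the path have? The path has a single stage.

Do the bonds C8-C6 and O2-C7 change together or one after the other? O2-C7 is half changed at 44% of the stretch of the path in which the bonds change, and C8-C6 is half changed at 55% of that stretch.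

Then look again at C8 with C6 and at O2 with C7, on the product side of the transition state. At 49% of the stretch of the path in which the bonds change the electronic energy at B3LYP-D3(BJ)/def2-SVP in the gas phase is 14.5 kcal/mol above the complex of the two partners, with C8-C6 at 2.30 Å (bond order 0.42), O2-C7 at 1.74 Å (0.66). At 49% of that stretch the path is not yet at its end: the energy there lies 72.1 kcal/mol above the minimum at the product end of the path. The step has a reaction energy in electronic energy between the minima at the two ends of the path at B3LYP-D3(BJ)/def2-SVP in the gas phase that comes to -57.6 kcal/mol. Oxidised sulfur needs a larger basis than def2-SVP. This step's reaction energy is better taken from ωB97M-V/def2-TZVP, which on the same geometries gives -47.3 kcal/mol.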